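`CC[C:5](C)=[N+:2]=[N-:9].CC(=O)O[CH:6]=[CH2:1]`

The bonds to make are C5-C1 and N9-C6, and the reaction that carries them is `CC[C:5](C)=[N+:2]=[N-:9].CC(=O)O[CH:6]=[CH2:1]>>CC[C@@:5]1(C)[N:2]=[N:9][C@@H:6](OC(C)=O)[CH2:1]1`. As drawn, from left to right, this step is a 1,3-dipolar cycloaddition of a diazo compound to an alkene.

Nothing has to be broken outright. Two bonds form, C5-N2 drops to a single bond, and C1-C6 drops to a single bond.

The molecule on the left is a diazo compound. Its carbon, C5, carries a methyl group and an ethyl group and has no hydrogen. C5 is doubly bonded to N2, and N2 is doubly bonded to the end nitrogen, N9. As drawn, N2 has a positive formal charge and N9 a negative one. The chain of C5, N2 and N9 has two ends, C5 and N9, and these are the atoms that take on new partners.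

The molecule on the right is vinyl acetate. Its double bond joins C1, a methylene end with two hydrogens, to C6, which carries one hydrogen and the oxygen of the acetate group. The acetate group is drawn the same way on both sides of the arrow, and none of its bonds is among those that change.

The labels give the pairing of the ends: C5 bonds to the methylene end C1, and N9 bonds to the oxygen-bearing carbon C6. Every atom of both molecules stays in the product.

What is new in the product is a five-membered ring of C5, N2, N9, C6 and C1, with a double bond between the two nitrogens and with the formal charges gone. C5 now bears the methyl group, the ethyl group, N2 and C1. C6 bears its hydrogen, the acetate oxygen, N9 and C1. Both are stereocentres as drawn, and C1 is the ring methylene between them.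

Both barriers count from the separated molecules, at B3LYP-D3(BJ)/def2-SVP, with geometries and harmonic frequencies of that level, as ideal gases at 298.15 K and 1 atm each; in this class two molecules meet at the saddle point. The Gibbs free energy of activation is the electronic barrier plus the changes in zero-point energy and thermal enthalpy, plus the entropy term, which is minus the temperature times the change in entropy. This reaction's barrier: 7.6 kcal/mol in electronic energy, 22.7 kcal/mol in free energy; the correction is +15.1 kcal/mol. Two molecules become one unit at the saddle point, so free motion turns into vibration: the entropy term alone comes to +14.5 kcal/mol. 641 reactions of the class are counted: their median correction is +14.4 kcal/mol, and four of five run from +13.4 kcal/mol to +15.5 kcal/mol; here it lies inside that range. A margin of 1.1 kcal/mol around the electronic barrier plus 14.4 kcal/mol took in at least four in five of these reactions: keep it for a further reaction. 7.6 kcal/mol plus 14.4 kcal/mol makes 22.0 kcal/mol; computed: 22.7 kcal/mol; the gap, 0.7 kcal/mol, lies inside the margin.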